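`C[C:4]#[N+:7][CH2-:6].C[C:5]#[C:2]c1ccccc1`

Let us start with what has to be made: C4-C5 and C6-C2 are the two new bonds of this step, and the drawing marks no bond that breaks. Written out, with labels on the reacting atoms, the step is `C[C:4]#[N+:7][CH2-:6].C[C:5]#[C:2]c1ccccc1>>C[C:4]1=[N:7][CH2:6][C:2](c2ccccc2)=[C:5]1C`. As drawn, from left to right, this step is a 1,3-dipolar cycloaddition of a nitrile ylide to an alkyne.

Let us read the drawing slowly. In `[CH2-:6][N+:7]#[C:4]C`, C4 carries a methyl group and is tied to N7, and N7 is tied to the methylene end C6. N7 bears the formal positive charge and C6 the formal negative one. In `C[C:5]#[C:2]c1ccccc1`, C5 carries a methyl group, C2 carries the phenyl group, and C5-C2 is a triple bond.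

Now the right-hand side. The molecule `C[C:4]1=[N:7][CH2:6][C:2](c2ccccc2)=[C:5]1C` holds a five-membered ring. Going round it, we meet C4, N7, C6, C2 and C5, and then C4 again. C6 is a methylene unit in that ring, set between N7 and C2. C5-C2 is a double bond there as drawn, C4-N7 has likewise dropped from a triple to a double bond, and the phenyl group stays on C2. Both ends of the left-hand molecule take part: C4 joins C5, C6 joins C2, and N7 stands between them in the ring. Each carbon of the triple bond takes one new bond to carbon.

The drawing gives us the connections and nothing more, so we walk along the path from the reactant end. What follows is electronic energy at B3LYP-D3(BJ)/def2-SVP in the gas phase, with each barrier counted from the complex of the two partners, wherever nothing else is named. The charges are IAO charges and the bond orders are of Wiberg's kind, in the IAO basis. The path runs in one stage.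

The atoms to watch are C4 with C5, and C6 with C2. 3% of the way along the stretch of the path in which the bonds change, the electronic energy at B3LYP-D3(BJ)/def2-SVP in the gas phase lies 9.6 kcal/mol above the complex of the two partners; C4-C5 measures 2.63 Å (bond order 0.08), C6-C2 measures 2.89 Å (0.05).

Where does the transition state lie? 29% of the stretch of the path in which the bonds change lies before the transition state.

How far have the bond changes come at that point? Judged by how far the bond changes have come at the transition state, 19% on average (under 40% early, over 60% late), the transition state is early; the per cent of the stretch says where it lies on the way, which is another measure.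

And how high is the transition state? The calculation gives a 12.7 kcal/mol barrier at B3LYP-D3(BJ)/def2-SVP in the gas phase, in electronic energy, above the complex of the two partners, and beside it stands a 14.4 kcal/mol barrier at ωB97M-V/def2-TZVP//B3LYP-D3(BJ)/def2-SVP in the gas phase, in electronic energy, above the complex of the two partners.

We turn once more to the pairs C4-C5 and C6-C2. 98% of the way along the stretch of the path in which the bonds change, the electronic energy at B3LYP-D3(BJ)/def2-SVP in the gas phase lies 61.5 kcal/mol below the complex of the two partners; C4-C5 measures 1.60 Å (bond order 1.01), C6-C2 measures 1.60 Å (0.95). From the point at 98% of that stretch the energy has 23.4 kcal/mol yet to fall to the minimum at the product end of the path. The step carries a -84.9 kcal/mol reaction energy at B3LYP-D3(BJ)/def2-SVP in the gas phase, in electronic energy, between the minima at the two ends of the path.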